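Look at the two structures with me. The forecaster thought at once of cost. On the left stands `C[c:6]1[n:2][cH:7][o:8][c:9]1N`, a ring of five atoms with a methyl group on C6 and an amino group on C9. On the right stands `C[C:6]1([C:9](N)=[O:8])[N:2]=[CH:7]1`, a ring of three atoms made of C6, N2 and C7, and C9 now hangs outside it as the carbon of an amide group.

What must happen to the bonds? C7-O8 breaks, and C6-C7 forms across the old ring. That much is simply read off the drawings.

Now the reasoning. The forecaster reasoned that the reactant ring would be stabilised by delocalisation. It thought that the small unsaturated ring of the product would be costly to build, and it reasoned that the new amide would be the only compensation. The forecaster concluded that the step should run strongly toward higher energy. From that it inferred that the saddle point should lie toward the product side, that the new carbon-carbon contact should be substantially made there and that the carbon-oxygen bond should be largely gone. The forecaster argued that the methyl group should slightly disfavour the closure at C6. It reasoned that the amino group would help the departing oxygen take on carbonyl character. The forecaster expected a costly barrier from all this.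

Let us turn to the calculation, and begin with geometry. How long is the new contact at the saddle point? The optimised structure has C6-C7 measuring 1.95 Å at the transition state, to be set beside C6-C7 measuring 1.46 Å at the product end of the path. The blind forecast of 1.80 Å for C6-C7 at the transition state came out 0.15 Å too short, which counts as a hit.

And the bond that goes? It starts as C7-O8 measuring 1.35 Å at the reactant end of the path, and the saddle point has C7-O8 measuring 2.08 Å at the transition state. On this second distance, the forecast of 1.95 Å for C7-O8 came out 0.13 Å too short, which counts as a hit.

That this point is a true saddle you can see from a single imaginary frequency of 762i cm-1. Which of the two bonds moves in that mode? Of the stretching of the two forming and breaking bonds in the imaginary mode, C6-C7 makes up 81%.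

Now you need an energy, and a convention comes with it: energies are given in electronic energy at M06-2X/def2-TZVP//B3LYP-D3(BJ)/def2-SVP in the gas phase, unless something else is named, and a barrier is counted from the minimum at the reactant end of the path. How high is the climb? The calculation finds a barrier of 82.9 kcal/mol in electronic energy above the minimum at the reactant end of the path at M06-2X/def2-TZVP//B3LYP-D3(BJ)/def2-SVP in the gas phase. The blind forecast of 58.0 kcal/mol for the barrier in electronic energy above the minimum at the reactant end of the path at M06-2X/def2-TZVP//B3LYP-D3(BJ)/def2-SVP in the gas phase came out 24.9 kcal/mol too low. The two ends of the path are separated by a reaction energy in electronic energy between the minima at the two ends of the path at M06-2X/def2-TZVP//B3LYP-D3(BJ)/def2-SVP in the gas phase that comes to 26.0 kcal/mol.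

One question is left: where along the way does the saddle point sit? For that you count bond orders, and a word on terms is needed: by bond order is meant the Wiberg bond order in the IAO basis, by charge the IAO charge, at B3LYP-D3(BJ)/def2-SVP. In these terms C6-C7 stands at 37% of its change in bond order at the transition state, while C7-O8 stands at 77% of its change in bond order. You can also take the two as a pair: on average the two forming and breaking bonds stand at 57% of their change in bond order. As for the position, the blind forecast that the transition state would be late does not hold: this is a central transition state.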